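Groups on the reacting atoms, as drawn in `C/[N:1]=[C:8](\c1ccc(C#N)cc1)[O:6][C:2](C)=O>>C[N:1]([C:8](c1ccc(C#N)cc1)=[O:6])[C:2](C)=O`: N1 carries a methyl group and a double bond to C8; C8 carries a para-cyanophenyl group and a single bond to O6; O6 links C8 to C2; and C2, the carbonyl carbon of an acetyl group, carries a methyl group and a carbonyl oxygen.

The step drawn here, read from left to right, is a Mumm rearrangement.

The reactant is a single molecule, an open-chain isoimide, with the acetyl group on the oxygen O6. Reading along the chain C2, O6, C8, N1, the acetyl carbon and the imine nitrogen are three bonds apart, and the two atoms between them are O6 and C8. C2 is the electrophilic-looking end only in the sense that it is a carbonyl carbon bearing an oxygen substituent; N1 is the other end of the chain. Two drawn sigma changes sit at C2: N1-C2 forms and O6-C2 breaks. The carbon at the middle of the chain changes its pattern too: C8-N1 drops to a single bond, and C8-O6 rises to a double bond. The product is an imide. New in it are the N1-C2 bond and the carbonyl group at C8. N1 now bears three carbons: its methyl group, the acetyl carbon C2 and the aroyl carbon C8. O6 now has C8 as its one neighbour.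

Measured from the reactant at its lowest located minimum, the two barriers share one level, B3LYP-D3(BJ)/def2-SVP in the gas phase, which also gave geometries and harmonic frequencies; in this class one molecule passes through the saddle point. The zero-point energy is the vibrational energy left at absolute zero; the saddle point's share less the starting point's is added to the electronic barrier. For this step the calculation gives 17.8 kcal/mol in electronic energy and 17.2 kcal/mol with zero-point energy: its correction is -0.6 kcal/mol. A median correction of -0.8 kcal/mol comes from 155 counted steps of the class; the range -1.1 kcal/mol to -0.6 kcal/mol covers four of five; the step told here lies at the upper end of that range. Take 0.8 kcal/mol off a further step's electronic barrier to estimate its barrier with zero-point energy; of the class's counted steps at least four in five lay within the margin, 0.3 kcal/mol. What the median correction gives here, 17.0 kcal/mol, misses the computed 17.2 kcal/mol by 0.2 kcal/mol: inside the margin.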